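`COc1cccc([C:7]2=[CH:1][CH2:5]N(C)[CH2:4]2)c1>>COc1cccc(-[c:7]2[cH:1][cH:5]n(C)[cH:4]2)c1.[H][H]`

`CN1[CH2:5][CH:1]=[CH:7][CH2:4]1>>Cn1[cH:5][cH:1][cH:7][cH:4]1.[H][H]`

Taken from left to right as drawn, the one reaction is a loss of dihydrogen from a five-membered ring (a 1,4-elimination across the ring) and so is the other.

The 3-methoxyphenyl member and the hydrogen member share one skeleton on the left-hand side: a five-membered ring of a nitrogen and the four carbons C4, C5, C1 and C7, with a methyl group on the nitrogen, which stands between C4 and C5. In that ring C5 and C4 are saturated carbons, C5 bearing H5 and C4 bearing H4, and the one ring double bond joins C1 to C7. The right-hand side of each reaction holds two molecules: dihydrogen and a five-membered ring in which all four carbons are unsaturated. The new bond is H5-H4, which forms. H5-C5 and C4-H4 break. In the ring, C1-C7 drops to a single bond, while C5-C1 and C7-C4 each gain double-bond character. The changed group stands on C7: a 3-methoxyphenyl group in the 3-methoxyphenyl member, a hydrogen atom in the hydrogen member. It has that position on both sides of each reaction. C7 is itself an atom whose ring bonds change, and it is next to C4, which gives up H4, and next to C1; C5, which gives up H5, is further off, one atom beyond C1.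

Lower means more negative or less positive, and a lower member is named only where the two differ by more than 1.0 kcal/mol; what is compared throughout is the electronic reaction energy at B3LYP-D3(BJ)/def2-SVP; a reaction energy is, for both members, the difference between the separate, relaxed molecules of the two sides, left-hand side subtracted from right-hand side; in the solvent model no structure is relaxed again: reactants and products stand as optimised in the gas phase. The reaction energies in the gas phase are 4.9 kcal/mol (the 3-methoxyphenyl member) and 3.6 kcal/mol (the hydrogen member): the hydrogen member is lower in reaction energy by 1.3 kcal/mol. In a conductor-like polarizable continuum model of acetonitrile, 2.6 kcal/mol is computed as the reaction energy of the 3-methoxyphenyl member, 1.4 kcal/mol as that of the hydrogen member: a difference of 1.2 kcal/mol, and the hydrogen member lies lower. Run the hydrogen member's reaction forwards and the 3-methoxyphenyl member's backwards, on paper: the energy of that exchange is the hydrogen member's reaction energy less the 3-methoxyphenyl member's. The step from the gas phase to the conductor-like model of acetonitrile changes the reaction energy of the 3-methoxyphenyl member by -2.3 kcal/mol and that of the hydrogen member by -2.2 kcal/mol; that takes the difference from -1.3 kcal/mol to -1.2 kcal/mol: a change of 0.1 kcal/mol. The count for this class covers 213 pairs built from 178 reactions: a reaction energy shifts by 1.1 kcal/mol in the median, a difference by 0.1 kcal/mol (sizes only); eight in ten differences change by 0.3 kcal/mol at most; for the 88 pairs that can be ranked in the gas phase, the ranking in the conductor-like model of acetonitrile is the same in 82, reversed in none and too close to call in 6; that count includes this pair. On a further pair from this class, the difference in the conductor-like model of acetonitrile can be put equal to the one in the gas phase, a rule that is off by 0.3 kcal/mol or less eight times out of ten; the lower member stays the lower in 82 of 88 pairs that can be ranked; for a single reaction energy the median shift is 1.1 kcal/mol, two times the difference's 0.1 kcal/mol or more; agreement between the two settings is counted; the accuracy of the continuum model is a separate matter. Carried over unchanged, this pair's difference would be off by 0.1 kcal/mol, within the 0.3 kcal/mol allowed; in the gas phase as in the conductor-like model of acetonitrile, the lower reaction energy belongs to the hydrogen member.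

How often such an estimate holds was counted on some computed cases of the class; for further cases it may hold less often.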